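On the reactant side stand two separate molecules, an alkene bearing one methyl group and an acyl cyanide in which an ethyl group, a carbonyl oxygen and a cyano group share one carbon: `C[CH:5]=[CH2:1].CC[C:4](=O)[C:7]#N>>CC[C:4](=O)[CH2:1][CH:5](C)[C:7]#N`. Two bonds form, C1-C4 and C5-C7, and one bond, C4-C7, breaks. To name the two molecules, partner A is `CC[C:4](=O)[C:7]#N`, which bears C4 and C7, and partner B is `[CH2:1]=[CH:5]C`, which bears C1 and C5. In the calculation the reactant end of the path is one complex in which the two partners lie side by side.

Reactant end of the path, transition state, product end: in that order, the Wiberg orders (IAO basis, at B3LYP-D3(BJ)/def2-SVP) of the bonds that change: C5-C7 0.00, 0.26, 1.03; C1-C4 0.01, 0.70, 0.97; C4-C7 0.98, 0.59, 0.00; C5-C1 1.96, 1.19, 0.96.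

C1 is the methylene end of the alkene and C4 the carbonyl carbon, while C5 carries the methyl group and C7 is the carbon of the cyano group; at the transition state C1-C4, which forms, has gone through 73% of its change in bond order, the most among the bonds that form or break, and C5-C7, which forms, through 25%, the least. The C4-C7 bond to the cyano group lies inside partner A, and to reach its shape at the transition state partner A needs 44.7 kcal/mol of electronic energy and partner B 17.5 kcal/mol at B3LYP-D3(BJ)/def2-SVP in the gas phase: the larger part of the distortion is partner A's. Against that cost the calculation sets an electronic interaction energy of -16.1 kcal/mol between the two distorted partners at the transition state at B3LYP-D3(BJ)/def2-SVP in the gas phase.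

In e, and once more in the order reactant end of the path, transition state, product end, the labelled atoms bear these IAO charges, at B3LYP-D3(BJ)/def2-SVP: C7 0.08, -0.06, 0.12; C4 0.37, 0.35, 0.38; C1 -0.32, -0.31, -0.28; C5 -0.10, 0.07, -0.11.

C5 is the alkene carbon that awaits the cyano group, and C7 is the carbon that travels across the ring of four reacting atoms: C5 is more positive at the transition state than at either end of the path: by 0.17 e than at the reactant end, by 0.18 e than at the product end; C7 is more negative at the transition state than at either end of the path: by 0.14 e than at the reactant end, by 0.18 e than at the product end. For the propene unit with its methyl group, partner B as a whole bears a net charge of +0.34 e at the transition state: it has given up that much negative charge to the other partner.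

The Wiberg orders of an atom's own changing bonds, summed at the reactant end of the path, then at the transition state, then at the product end: C5 (C5-C7 and C5-C1): 1.96, 1.45, 1.99, with its lowest value at the transition state; C7 (C5-C7 and C4-C7): 0.98, 0.85, 1.03, with its lowest value at the transition state. Where a labelled carbon or hydrogen atom with two or more changing bonds is more positive at the transition state than at either end of the path, the sum of these bonds' orders is lowest at the transition state, by 0.10 or more against both ends, in 84 of every 100 such atoms in the steps computed for this set as this one was, neither lowest nor highest by that much in 15, and highest in 1; C5 belongs to the 84 with the lowest sum at the transition state.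

For the insertion of the alkene into the bond between carbonyl carbon and cyano group the calculation gives a 48.7 kcal/mol barrier in electronic energy above the separated molecules at ωB97M-V/def2-TZVP//B3LYP-D3(BJ)/def2-SVP in the gas phase.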